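`Br/[CH:5]=[CH:9]/[CH:4]=[CH2:1].CN(C)C(=O)[CH:3]=[CH2:7]`

In the ring closure of a bromine-bearing diene with a carbonyl-bearing alkene, which quantity goes along with the barrier as the group on C3 is varied?

The one position that varies is C3 of the alkene, and five groups are tried there: dimethylcarbamoyl, formyl, methylcarbamoyl, methoxycarbonyl and carbamoyl. All five members share the diene `[CH2:1]=[CH:4]/[CH:9]=[CH:5]/Br`, which carries bromine on C5. The dimethylcarbamoyl member serves as the example, with the alkene `C=CC(=O)N(C)C` and the whole step `Br/[CH:5]=[CH:9]/[CH:4]=[CH2:1].CN(C)C(=O)[CH:3]=[CH2:7]>>CN(C)C(=O)[C@H:3]1[CH2:1][CH:4]=[CH:9][C@H:5](Br)[CH2:7]1`. Two bonds form, C1-C3 and C5-C7. C4-C9 rises to a double bond, while C1-C4, C9-C5 and C3-C7 each drops to a single bond. The product `CN(C)C(=O)[C@H:3]1[CH2:1][CH:4]=[CH:9][C@H:5](Br)[CH2:7]1` holds a six-membered ring, and in it the bromine-bearing C5 and the group-bearing C3 are both joined to C7. In every member the reacting atoms form a ring of six atoms at the transition state, and the same labelled atoms react whichever group stands on C3.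

What differs sits directly on C3, an atom that takes up one of the new bonds. In every member C3 carries a carbonyl carbon, and the change lies in what stands on that carbon. The five groups fall into three sets by that atom. Three have nitrogen there: carbamoyl with two hydrogens on it, methylcarbamoyl with one methyl, dimethylcarbamoyl with two methyls. Methoxycarbonyl has an oxygen that carries a methyl, and formyl has a hydrogen. The diene ends differ as well: C1 is a bare methylene end, and C5 has the bromine. The alkene end C7 is a bare methylene too.

How high is the barrier in each member? Unless something else is named, an energy here is an electronic energy at ωB97M-V/def2-TZVP on geometries from B3LYP-D3(BJ)/def2-SVP in the gas phase, and a barrier is counted from the separated molecules. In the calculation, the barrier in electronic energy above the separated molecules at ωB97M-V/def2-TZVP//B3LYP-D3(BJ)/def2-SVP in the gas phase for the dimethylcarbamoyl member, 15.9 kcal/mol, is lower than that for the formyl member, 18.0 kcal/mol. For two further members, the barrier in electronic energy above the separated molecules at ωB97M-V/def2-TZVP//B3LYP-D3(BJ)/def2-SVP in the gas phase for the methylcarbamoyl member, 17.1 kcal/mol, and that for the methoxycarbonyl member, 17.2 kcal/mol, are about the same. The carbamoyl group gives a barrier for the carbamoyl member of 16.9 kcal/mol in electronic energy above the separated molecules at ωB97M-V/def2-TZVP//B3LYP-D3(BJ)/def2-SVP in the gas phase. Across the five groups the series spans a range of 2.1 kcal/mol between the lowest and the highest value of the barrier in electronic energy above the separated molecules at ωB97M-V/def2-TZVP//B3LYP-D3(BJ)/def2-SVP in the gas phase in the series.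

Does the way the two new bonds form change from member to member? By bond order is meant the Wiberg bond order in the IAO basis, at B3LYP-D3(BJ)/def2-SVP. As to the place on the path, the transition state is early in all five members. The formyl member is the case to look at closely: C1-C3 stands at 27% of its change in bond order at the transition state of the formyl member, and C5-C7 stands at 43% of its change in bond order. Which of the two has come further there? At the transition state of the formyl member, C5-C7 is further along than C1-C3. On average the two forming bonds stand at 35% of their change in bond order at the transition state of the formyl member. How evenly do the two forming bonds change in each of the five members? In rising order of the synchronicity at the transition state: the formyl member, 0.77; the dimethylcarbamoyl member, 0.85, and the methoxycarbonyl member, 0.85, and the carbamoyl member, 0.87, and the methylcarbamoyl member, 0.87, about the same.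

The second quantity to ask about is the reaction energy, taken between the same pairs of molecules and their ring products. The dimethylcarbamoyl group comes with a reaction energy of -51.9 kcal/mol in electronic energy between the separate, relaxed molecules of the two sides at ωB97M-V/def2-TZVP//B3LYP-D3(BJ)/def2-SVP in the gas phase for the dimethylcarbamoyl member. With the formyl group on C3, the calculation arrives at a reaction energy of -48.2 kcal/mol in electronic energy between the separate, relaxed molecules of the two sides at ωB97M-V/def2-TZVP//B3LYP-D3(BJ)/def2-SVP in the gas phase for the formyl member. The methylcarbamoyl group brings a reaction energy of -50.5 kcal/mol in electronic energy between the separate, relaxed molecules of the two sides at ωB97M-V/def2-TZVP//B3LYP-D3(BJ)/def2-SVP in the gas phase for the methylcarbamoyl member. Its oxygen-bearing counterpart, the methoxycarbonyl group, leads to a reaction energy of -49.4 kcal/mol in electronic energy between the separate, relaxed molecules of the two sides at ωB97M-V/def2-TZVP//B3LYP-D3(BJ)/def2-SVP in the gas phase for the methoxycarbonyl member. The carbamoyl group has a reaction energy of -50.4 kcal/mol in electronic energy between the separate, relaxed molecules of the two sides at ωB97M-V/def2-TZVP//B3LYP-D3(BJ)/def2-SVP in the gas phase for the carbamoyl member.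

Does the reaction energy go along with the barrier here?

Among the five members, in every pair that differs in both, the lower barrier in electronic energy above the separated molecules at ωB97M-V/def2-TZVP//B3LYP-D3(BJ)/def2-SVP in the gas phase goes with the lower reaction energy between the separate, relaxed molecules of the two sides.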